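In the ring of four reacting atoms at the saddle point of `C[CH2:6]O[C:7](CO)=[O:3]>>C[C@H:6]1O[C@@:7]1(CO)[OH:3]`, C6, C7, O3 and H6, which bonds change, and how far is the barrier of the step corrected? The steps classed with this one are steps that start from one molecule, taken from two public data sets and computed anew; they share one pattern of bonds with it: a carbon-carbon bond forms, a hydrogen-oxygen bond forms, a carbon-hydrogen bond breaks and a carbon-oxygen double bond becomes a single bond. The class takes in which changing bonds share an atom and leaves out all else in a structure; in size the members go up to 10 non-hydrogen atoms. The reactant `C[CH2:6]O[C:7](=[O:3])CO` is the ethyl ester of hydroxyacetic acid. C6 is the methylene carbon of its ethyl group: it bears a methyl group, the ester oxygen and two hydrogens, one of them H6. C7 is the carbonyl carbon: it bears O3 as its double-bonded oxygen, the ester oxygen and a hydroxymethyl group. In the reactant the ester oxygen is the one link between C6 and C7. In the step, C6-H6 breaks and O3-H6 forms, and H6 is the atom that these two bonds share. C6-C7 forms as a new carbon-carbon bond, and C7-O3 drops to a single bond. The product `C[C@H:6]1O[C@:7]1([OH:3])CO` is an oxirane: C6, C7 and the former ester oxygen make up its new three-membered ring. C6 now bears the methyl group and one hydrogen, and C7 bears the hydroxymethyl group and a hydroxyl group made of O3 and the former H6. In this class one molecule passes through the saddle point; its barriers here are measured from the minimum at the reactant end of the path, at B3LYP-D3(BJ)/def2-SVP, on that level's own geometries and harmonic frequencies, the gas ideal at 1 atm, 298.15 K. From electronic to Gibbs free energy a barrier adds three changes: zero-point energy, thermal enthalpy, and entropy times minus the temperature. In electronic energy the barrier is 93.4 kcal/mol, in free energy 90.7 kcal/mol: this step's correction comes to -2.7 kcal/mol. -2.3 kcal/mol is the median correction over 96 of the class's steps, and -3.3 kcal/mol to -1.1 kcal/mol holds four in five of them; the step told here lies inside that range. To estimate a further step of this class, take 2.3 kcal/mol off its electronic barrier and expect to be within 1.2 kcal/mol, as for at least four in five counted steps. Here: 93.4 kcal/mol less 2.3 kcal/mol leaves 91.1 kcal/mol, against 90.7 kcal/mol computed: 0.4 kcal/mol apart, inside the margin.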